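Let us put the reactant on the board and read it before we calculate anything: `[H]/N=[C:8](\N)[N:1](C)[C:9](C)=[CH2:5]`. We begin at N1, the atom at the centre of this drawing. It bears a methyl group and two carbons, C8 and C9. C8 carries an amino group and a doubly bonded nitrogen with its hydrogen. C9 carries a methyl group and a double bond to the methylene end, C5.

Two channels leave this one structure, and we draw them one at a time. Channel 1 is `[H]/N=[C:8](\N)[N:1](C)[C:9](C)=[CH2:5]>>[H]/N=[C:8](\N)[CH2:5]/[C:9](C)=[N:1]/C`. We see that C8-C5 forms and N1-C8 breaks. N1-C9 rises to a double bond, and C9-C5 drops to a single bond. The product is one molecule, with C8 now on the methylene carbon. At the saddle point N1, C8, C5 and C9 form a ring of four atoms.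

Channel 2 is `[H]/N=[C:8](\[NH2:6])[N:1](C)[C:9](=C)C>>C[N:1]=[C:8]=N.C=[C:9](C)[NH2:6]`. The labels of this drawing call the amino nitrogen on C8 by the name N6. Here C9-N6 forms, while N1-C9 and C8-N6 both break, and N1-C8 rises to a double bond. The product side is two molecules, `C[N:1]=[C:8]=N` and `C=[C:9](C)[NH2:6]`. The ring at this saddle point is again one of four atoms: N1, C8, N6 and C9.

What would one expect from these drawings alone? The forecaster reasoned that channel 1 would trade a weaker carbon-nitrogen single bond for a strong carbon-carbon bond and an imine. It expected that positive charge on C8 would be well spread over its two nitrogens as N1-C8 lengthened. For channel 2 the forecaster reasoned that breaking two bonds would cost more than the one broken in channel 1, and that the fragments would offer nothing to help the saddle point. The forecaster judged that channel 2 would have the higher barrier, and it expected a definite gap between the two.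

The energies are the RGD1 data set's own, at B3LYP-D3/TZVP; the set assigned each saddle point to its reaction with a trained classifier and reports no path followed from any of them at a DFT level; bond orders and charges are ours, at B3LYP-D3(BJ)/def2-SVP on the data set's geometries. Unless something else is named, an energy here is an electronic energy at B3LYP-D3/TZVP in the gas phase, and a barrier is counted from the reactant as the data set optimised it on its own. The blind forecast that channel 1 would have the lower barrier holds: the barrier in electronic energy at B3LYP-D3/TZVP in the gas phase (above the reactant as the data set optimised it on its own) on channel 2, 68.5 kcal/mol, is higher than that on channel 1, 61.4 kcal/mol. On the size of the gap between the two barriers: the blind forecast of 8.0 kcal/mol for the gap by which channel 1 would lie below the other, both barriers taken in electronic energy at B3LYP-D3/TZVP in the gas phase (above the reactant as the data set optimised it on its own), came out 0.9 kcal/mol too large, which counts as a hit.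

Now we turn to the two saddle points themselves, and to how far each changing bond has come. By bond order is meant the Wiberg bond order in the IAO basis, at B3LYP-D3(BJ)/def2-SVP on the data set's geometries. In the ring of channel 1, C8-C5 has made 49% of its change in bond order at the transition state of channel 1, and N1-C8 has made 30% of its change in bond order. Taking the pair as one figure, the two forming and breaking bonds have made 40% of their change in bond order on average.

We move over to the ring of channel 2, where three bonds form or break. Here C9-N6 has made 63% of its change in bond order at the transition state of channel 2, N1-C9 has made 47% of its change in bond order, and C8-N6 has made 22% of its change in bond order. As one figure for this ring, the three forming and breaking bonds have made 44% of their change in bond order on average.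

What may we write under the two barriers as an outcome? In the calculation, the barrier in electronic energy at B3LYP-D3/TZVP in the gas phase (above the reactant as the data set optimised it on its own) of channel 2 lies 7.1 kcal/mol above that of channel 1. No winner is named among these channels: the data set holds further channels from this reactant that are not told here.

What sets the two saddle points apart? We take one question at a time, with the product sides on the board to begin with: the reaction energy in electronic energy at B3LYP-D3/TZVP in the gas phase (between the molecules of the two sides, each as the data set optimised it on its own) on channel 1, -5.5 kcal/mol, is lower than that on channel 2, 16.7 kcal/mol. Next we compare the shares inside each ring. At the transition state of channel 1, N1-C8 is less advanced than C8-C5. Channel 2 offers two such pairs: C9-N6 is further along than N1-C9 at the transition state of channel 2, and C9-N6 is further along than C8-N6 at the transition state of channel 2. The calculation also scores each ring for synchronicity: the synchronicity at the transition state of channel 1, 0.76, and that at the transition state of channel 2, 0.75, are about the same. That leaves the place of each saddle point between its two sides: the transition state of channel 1 is early, and the transition state of channel 2 is central.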